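In the azide `COC[N:2]=[N+:3]=[N-:7]` the methoxymethyl group sits on N2, N3 is the central nitrogen, and N7 is the terminal nitrogen and bears no substituent. In the alkyne `Fc1ccccc1[C:1]#[CH:5]` C1 carries the phenyl ring, whose fluorine stands on the ring carbon next to the point of attachment, and C5 carries hydrogen alone. Two new bonds must close a ring of three nitrogens and two carbons, and the two ends of the azide can pair with the two ends of the alkyne in two ways.

One path, the substituted carbon at terminal nitrogen path, runs `COC[N:2]=[N+:3]=[N-:7].Fc1ccccc1[C:1]#[CH:5]>>COC[n:2]1[n:3][n:7][c:1](-c2ccccc2F)[cH:5]1`: N2-C5 and N7-C1 form, and the aryl ring ends up across the ring from the methoxymethyl group. The other, the substituted carbon at substituted nitrogen path, runs `COC[N:2]=[N+:3]=[N-:7].Fc1ccccc1[C:1]#[CH:5]>>COC[n:2]1[n:3][n:7][cH:5][c:1]1-c1ccccc1F`: N2-C1 and N7-C5 form, and the aryl ring and the methoxymethyl group end up on neighbouring ring atoms.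

The forecaster mistook N7 for the more nucleophilic end of the azide, which is in fact the substituted nitrogen N2, and reasoned that C5 would be the more electrophilic end of the alkyne. On that reasoning, the pairing of N7 with C5 should favour the path that joins N2 to C1. The forecaster argued that this path would also bring the fluorinated aryl ring alongside the methoxymethyl group. The forecaster thought that the other path would keep these two groups apart. The forecaster judged that the two effects would be small and would largely cancel. The forecaster expected that the two barriers would come out about the same.

Unless something else is named, an energy here is an electronic energy at ωB97M-V/def2-TZVP on geometries from B3LYP-D3(BJ)/def2-SVP in the gas phase, and a barrier is counted from the separated molecules. The blind forecast that the two barriers would come out about the same does not hold: the barrier in electronic energy above the separated molecules at ωB97M-V/def2-TZVP//B3LYP-D3(BJ)/def2-SVP in the gas phase on the substituted carbon at terminal nitrogen path, 19.6 kcal/mol, is higher than that on the substituted carbon at substituted nitrogen path, 17.4 kcal/mol. On the size of the gap, the blind forecast of 0.6 kcal/mol for the gap between the two barriers in electronic energy above the separated molecules at ωB97M-V/def2-TZVP//B3LYP-D3(BJ)/def2-SVP in the gas phase came out 1.6 kcal/mol too small.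

The transition states come next, and the bonds being made tell where each path stands. By bond order is meant the Wiberg bond order in the IAO basis, at B3LYP-D3(BJ)/def2-SVP. On the path joining C1 to N7, the optimised structure has N2-C5 at 2.07 Å and N7-C1 at 2.31 Å at the transition state of the substituted carbon at terminal nitrogen path. N2-C5 has made 27% of its change in bond order, and N7-C1 has made 19% of its change in bond order. On the path joining C1 to N2, the saddle point shows N2-C1 at 2.23 Å and N7-C5 at 2.12 Å at the transition state of the substituted carbon at substituted nitrogen path. N2-C1 has made 20% of its change in bond order, and N7-C5 has made 24% of its change in bond order. Along the reaction coordinate, the transition state is early in both paths.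

With both saddle points in view, the two barriers can be set side by side. The barrier in electronic energy above the separated molecules at ωB97M-V/def2-TZVP//B3LYP-D3(BJ)/def2-SVP in the gas phase of the substituted carbon at terminal nitrogen path lies 2.2 kcal/mol above that of the substituted carbon at substituted nitrogen path, and the substituted carbon at substituted nitrogen path is favoured over the substituted carbon at terminal nitrogen path, of the paths computed. For the same two saddle points, the barrier in electronic energy above the separated molecules at B3LYP-D3(BJ)/def2-SVP in the gas phase on the substituted carbon at substituted nitrogen path, 11.4 kcal/mol, is lower than that on the substituted carbon at terminal nitrogen path, 13.8 kcal/mol. Beyond the barriers lie the two products, and for these the reaction energy in electronic energy between the separate, relaxed molecules of the two sides at ωB97M-V/def2-TZVP//B3LYP-D3(BJ)/def2-SVP in the gas phase on the substituted carbon at substituted nitrogen path, -74.7 kcal/mol, is higher than that on the substituted carbon at terminal nitrogen path, -77.0 kcal/mol.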